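I begin with what the forecaster could see. It saw the structures, the bonds that change, the level and the medium. It saw no number of the calculation. I look at the same drawing: `[C@@H]1(c2cccnc2)C[C@H](OC)C[N:5]1C.c1cc(ccc1F)[CH2:2][Br:8]>>CO[C@H]1C[C@@H](c2cccnc2)[N@+:5](C)([CH2:2]c2ccc(F)cc2)C1.[Br-:8]`. As drawn, the step is a displacement of halide from an alkyl halide by a tertiary amine.

I read the drawing. The substrate has a five-membered ring with one nitrogen in it. That ring nitrogen is N5, and it carries a methyl group. The ring also bears a pyridyl group and a methoxy group. The fluorobenzyl bromide has C2 between its ring and Br8. N5-C2 forms and C2-Br8 breaks. In the product N5 bears a positive charge and Br8 is bromide.

Now the forecaster's reasoning. The forecaster reasoned that N5 would attack C2 from the back as bromide left. It expected two neutral partners to become an ion pair. The forecaster thought that only the attraction within that pair would stabilise the growing charge. It expected this to push the barrier up and the transition state late. The forecaster argued that the benzylic position would help, since the ring could conjugate with C2. It judged that the effects of the para fluorine would roughly cancel. It expected the good leaving group and the tertiary nitrogen to lower the barrier. It expected the methyl group and the pyridyl-bearing neighbour of N5 to raise it. The forecaster thought the pyridyl and methoxy groups would slightly reduce nucleophilicity. It expected a stretched carbon-bromine bond and a fairly advanced new bond. It guessed a barrier and two lengths at the transition state.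

I stop there and turn to the calculation. Behind both geometries and energies stands a neural network potential named OrbMol v2. Values are gas-phase free energy (low modes treated after Grimme, 298 K, 1 atm), measured from the two partners' complex, save where noted.

First, the height. The step faces a 23.5 kcal/mol barrier. The blind forecast of 19.0 kcal/mol for the barrier lies 4.5 kcal/mol under the calculated value. The path was traced from a single starting conformer.

Charges and Wiberg bond orders were taken from GFN2-xTB. Next, the charge at the transition state. The substrate has given up charge at the saddle point. The fluorobenzyl bromide has taken up charge at the transition state.

How far have the two bonds changed? The saddle point shows a bond order of 0.32 for N5-C2 in the transition structure and a bond order of 0.48 for C2-Br8.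

Now the lengths, one bond at a time. I take the breaking bond. In the reactant I find C2-Br8 measuring 1.97 Å at the path's start. The optimised saddle point has C2-Br8 of length 2.54 Å at the transition state. The forecast of 2.50 Å for C2-Br8 is 0.04 Å shorter than the calculated value.

I take the new bond. The product has N5-C2 measuring 1.52 Å at the path's end. The saddle point has N5-C2 measuring 2.02 Å at the saddle. The guess of 2.10 Å for N5-C2 is 0.08 Å longer than the calculated value. The potential imitates ωB97M-V with def2-TZVPD.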